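`Cl[C:5]([CH:8]=[CH2:2])=[CH2:1].Fc1cc(F)cc(C[CH:9]=[O:3])c1`

The ring in which the bonds change has six atoms, C1, C5, C8, C2, C9 and O3, and the reaction that closes it is drawn as `Cl[C:5]([CH:8]=[CH2:2])=[CH2:1].Fc1cc(F)cc(C[CH:9]=[O:3])c1>>Fc1cc(F)cc(C[C@H:9]2[CH2:2][CH:8]=[C:5](Cl)[CH2:1][O:3]2)c1`. The step drawn here, read from left to right, is a hetero-Diels-Alder reaction of a diene with a heterodienophile.

Which bonds change on the way across? Reading the two sides of the drawing, two bonds form: C2-C9 and C1-O3. C9-O3 drops to a single bond, C5-C1 and C2-C8 each drop to a single bond, and C8-C5 rises to a double bond. The chlorine stays on C5 and the difluorobenzyl group stays on C9.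

That settles the atoms, and the energies remain open. How high is the pass through this exo transition state, how does its height read in each kind of energy, and where does the step end?

Start with the height. Here the level is ωB97M-V/def2-TZVP//B3LYP-D3(BJ)/def2-SVP in the gas phase, energies are told in electronic energy and a barrier is measured from the separated molecules, save where something else is named. The calculation finds a barrier that comes to 25.7 kcal/mol in electronic energy above the separated molecules at ωB97M-V/def2-TZVP//B3LYP-D3(BJ)/def2-SVP in the gas phase.

Does that number stay put once the vibrations of the molecules enter? Zero-point energy is the next term, and the saddle point now stands at a barrier that comes to 27.9 kcal/mol in electronic energy with zero-point energy above the separated molecules at ωB97M-V/def2-TZVP//B3LYP-D3(BJ)/def2-SVP in the gas phase.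

And with enthalpy? This kind of energy brings a barrier that comes to 27.0 kcal/mol in enthalpy above the separated molecules at ωB97M-V/def2-TZVP//B3LYP-D3(BJ)/def2-SVP in the gas phase. Told as a shift, the barrier, counted from the separated molecules, rises by 1.3 kcal/mol when enthalpy takes the place of electronic energy at B3LYP-D3(BJ)/def2-SVP in the gas phase.

What does free energy make of the same saddle point? With every mode treated as harmonic, the calculation arrives at a barrier that comes to 41.7 kcal/mol in free energy (harmonic, 1 atm) above the separated molecules at ωB97M-V/def2-TZVP//B3LYP-D3(BJ)/def2-SVP in the gas phase. As a shift, the barrier, counted from the separated molecules, rises by 16.0 kcal/mol when free energy (harmonic, 1 atm) takes the place of electronic energy at B3LYP-D3(BJ)/def2-SVP in the gas phase.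

Does the treatment of the low modes move this figure? Handled after Grimme, they bring a barrier that comes to 42.6 kcal/mol in free energy (low modes after Grimme, 1 atm) above the separated molecules at ωB97M-V/def2-TZVP//B3LYP-D3(BJ)/def2-SVP in the gas phase.

One choice remains, the standard state. The standard state of a free energy for dissolved molecules is the fixed molar concentration to which each molecule is referred, in place of a fixed gas pressure. Harmonic modes on this reference give a barrier that comes to 39.8 kcal/mol in free energy (harmonic, 1 M) above the separated molecules at ωB97M-V/def2-TZVP//B3LYP-D3(BJ)/def2-SVP in the gas phase. Low modes after Grimme on the same reference give a barrier that comes to 40.7 kcal/mol in free energy (low modes after Grimme, 1 M) above the separated molecules at ωB97M-V/def2-TZVP//B3LYP-D3(BJ)/def2-SVP in the gas phase.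

Where does the step lead? The path ends at the product `Fc1cc(F)cc(C[C@H:9]2[CH2:2][CH:8]=[C:5](Cl)[CH2:1][O:3]2)c1`, whose ring holds O3 between C1 and C9. The step has a reaction energy of -27.8 kcal/mol in electronic energy between the minima at the two ends of the path at ωB97M-V/def2-TZVP//B3LYP-D3(BJ)/def2-SVP in the gas phase. The same minima show a reaction energy of -26.5 kcal/mol in electronic energy between the minima at the two ends of the path at B3LYP-D3(BJ)/def2-SVP in the gas phase.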